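In the ether `[CH2:6]=[CH:10][CH2:13][O:9][c:2]1[cH:1][cH:4][c:5](-c2ccc(Br)cc2)[cH:3][cH:12]1`, an allyl group sits on O9 through its methylene end C13, and O9 is attached to C2 of a six-membered carbon ring. The two ring positions next to C2, namely C1 and C12, each carry hydrogen, and C5, opposite C2, carries a bromophenyl group. The terminal alkene carbon of the allyl group is C6, bonded to C10. The dienone `[CH2:13]=[CH:10][CH2:6][C@@H:1]1[CH:4]=[C:5](c2ccc(Br)cc2)[CH:3]=[CH:12][C:2]1=[O:9]` has the allyl group on C1, now attached through C6, and C2 has become a carbonyl carbon.

Reading the two structures against each other, C1-C6 forms and O9-C13 breaks. C2-O9 rises to a double bond, C13-C10 rises to a double bond and C10-C6 drops to a single bond. In the ring, C4-C5 and C3-C12 rise to double bonds, while C1-C2 and C1-C4 drop to single bonds.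

The saddle point connecting the two structures was located at B3LYP-D3(BJ)/def2-SVP, as were the minima on both sides. In the optimised saddle point, six of the labelled atoms form a ring with a chair shape, and a bond that changes lies outside that ring. Single points on these structures then provide two further levels: B3LYP-D3(BJ)/def2-TZVP keeps the functional and changes the basis set, and PBE0-D3(BJ)/def2-TZVP keeps that basis set and changes the functional.

How high is this saddle point above the ether, and how far does the number differ from level to level? The discussion concerns this one saddle point and offers no ranking of the levels. Energies are given in electronic energy at B3LYP-D3(BJ)/def2-SVP in the gas phase, unless something else is named, and a barrier is counted from the reactant at its lowest located minimum. Going from B3LYP-D3(BJ)/def2-SVP to B3LYP-D3(BJ)/def2-TZVP//B3LYP-D3(BJ)/def2-SVP, in electronic energy in the gas phase, lowers the barrier, counted from the reactant at its lowest located minimum, by 2.2 kcal/mol. Turning to the other functional, going from B3LYP-D3(BJ)/def2-SVP to PBE0-D3(BJ)/def2-TZVP//B3LYP-D3(BJ)/def2-SVP, in electronic energy in the gas phase, raises the barrier, counted from the reactant at its lowest located minimum, by 1.4 kcal/mol.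

For the barriers themselves, keeping the structures of the saddle point and of the minima on both sides as B3LYP-D3(BJ)/def2-SVP gave them, the barrier in electronic energy above the reactant at its lowest located minimum in the gas phase is 34.6 kcal/mol at B3LYP-D3(BJ)/def2-SVP, 32.5 kcal/mol at B3LYP-D3(BJ)/def2-TZVP and 36.1 kcal/mol at PBE0-D3(BJ)/def2-TZVP.

What separates the dienone from the ether in energy? For the two relaxed molecules, the calculation gives a reaction energy of 11.4 kcal/mol in electronic energy between the separate, relaxed molecules of the two sides at B3LYP-D3(BJ)/def2-SVP in the gas phase. The two single-point levels give a reaction energy of 10.6 kcal/mol in electronic energy between the separate, relaxed molecules of the two sides at B3LYP-D3(BJ)/def2-TZVP//B3LYP-D3(BJ)/def2-SVP in the gas phase and a reaction energy of 10.8 kcal/mol in electronic energy between the separate, relaxed molecules of the two sides at PBE0-D3(BJ)/def2-TZVP//B3LYP-D3(BJ)/def2-SVP in the gas phase.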